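Both sides of this step carry the same bonds, the same rings and the same groups. The molecule is `C1(Oc2c([c:7]([c:3](-[c:4]3[c:1]([CH:6]=O)c4c([o:5]3)cc(O)cc4)[cH:2]c2)[OH:9])C=C1)(C)C`, and its moving part is C4-C3. A five-membered ring holding O5 is fused to one benzene ring, a six-membered ring with a pair of methyl groups and an oxygen is fused to another, and C4-C3 joins the two halves. Each half also carries a hydroxy group. The motion is a biaryl-type turn through the plane. Of the four atoms beside the axis, C1 bears an acyl carbon, O5 is bare, C7 bears a hydroxy group and C2 bears a hydrogen. A neural network potential named OrbMol v2 provided both geometries and energies.

The forecaster began with the hydroxy hydrogen H9 on C7, which was taken to point at the ring oxygen O5 and complete a weak six-membered hydrogen-bonded contact on the side where O5 lies beside C7. That contact was thought to hold the two ring systems near coplanar, keeping their conjugation through C4-C3, with the formyl group on C1 drawing density from the electron-rich hydroxylated ring. Against this the forecaster set the formyl group and H2 on C2, which crowd each other in the exactly flat form, though the splayed outer angles of the five-membered ring were expected to relieve much of that. The picture was therefore a shallow double well, a lightly twisted start with the flat form as a low crest between mirror-like twisted forms. Crossing the plane was judged to lose no conjugation and to keep the hydrogen bond to O5, which left the compressed contact between formyl and H2 as the only cost. A little was added to that cost, since the formyl group had to stay coplanar with its ring.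

This answer treats the geometry first and the energy after it. How far do the rings turn? The angle between the two ring planes goes from about 40° in the first minimum to 0° at the saddle point and to about 40° in the second minimum. At the saddle point the dihedral angle C1-C4-C3-C7 comes to 180°. In the flat form C1 lines up with C2, and O5 with C7. Which atoms meet in that passage? H6 sits on the formyl carbon on C1, H2 on C2 and H9 on the oxygen attached to C7. At the transition state, where C1 meets C2, H6···H2 is down to 1.77 Å. Where O5 passes C7, the nearest approach is O5···H9 at 1.74 Å. How does the framework respond? C4-C3 keeps the value 1.46 Å from start to end. At the transition state the angle O5-C4-C3 comes to 114°; it is 116° in the first minimum and 116° in the second minimum. The potential mimics ωB97M-V with def2-TZVPD. What does the passage cost? Barriers start from the starting form, as gas-phase electronic energy. The step takes a climb of 3.6 kcal/mol to the saddle point. The path began from a single starting conformer. The end minus the start is 0.1 kcal/mol, too little to call one the lower. The passage with C1 facing C7 was not computed. Two verdicts end the answer. The forecast of 1.3 kcal/mol for the barrier was 2.3 kcal/mol too low. The guess of 22° for the twist at the start was about 18° too narrow.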